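Take the two reactants as drawn and accept nothing that the drawing leaves out: `C[O:9][C:6]Cl.C[Si](C)(C)C[SiH3:7]>>C[Si](C)(C)C[SiH2:7][C@H:6](Cl)[O:9]C`. On the left stands a carbon, C6, with exactly two neighbours, O9 and a chlorine atom, and O9 bears a methyl group. Beside it stands a hydrosilane in which Si7 carries three hydrogens, one of them named H7, and a methylene group that leads on to a silicon with three methyl groups. As drawn, from left to right, this step is an insertion of a singlet carbene into the Si-H bond of a hydrosilane. On the right C6 has four neighbours: O9, the chlorine atom, Si7 and the former H7. Si7 keeps its methylene group and two of its hydrogens.

Compare the two sides atom by atom, and three changes remain. C6-Si7 is a new bond. C6-H7 is a new bond. Si7-H7 breaks. Both new bonds end at C6, and the atoms they reach, Si7 and H7, are bonded to each other on the left. The drawing names the bonds that change. Distances, energies and the place of the saddle point have to come from the calculation, and four matters stay open: where the atoms stand along the path, where the transition state lies, how high the barrier is, and what the reaction energy comes to. Energies are given in electronic energy at B3LYP-D3(BJ)/def2-SVP in the gas phase and a barrier is counted from the complex of the two partners, unless something else is named. The bond orders are of Wiberg's kind, in the IAO basis.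

How far does C6 stand from Si7, how far from H7, and how firmly does Si7 hold H7? 1% of the way along the stretch of the path in which the bonds change, the electronic energy at B3LYP-D3(BJ)/def2-SVP in the gas phase lies 3.2 kcal/mol above the complex of the two partners; C6-Si7 measures 2.82 Å (bond order 0.09), C6-H7 measures 2.51 Å (0.02), Si7-H7 measures 1.50 Å (0.92).

A sceptic wants the saddle point itself, and C6 is the atom to watch there. Where on the stretch does the transition state lie? The transition state is reached at 71% of the stretch of the path in which the bonds change. How long are C6-Si7, C6-H7 and Si7-H7 at that spot, and what bond orders do they carry? 71% of the way along the stretch of the path in which the bonds change, the electronic energy at B3LYP-D3(BJ)/def2-SVP in the gas phase lies 11.7 kcal/mol above the complex of the two partners; C6-Si7 measures 2.07 Å (bond order 0.51), C6-H7 measures 1.76 Å (0.33), Si7-H7 measures 1.60 Å (0.56). How much of the change in bond order has been made by then, counted over all three bonds? The three forming and breaking bonds have made 45% of their change in bond order at the transition state, on average: by that measure (under 40% early, over 60% late) it is central; where it lies on the way, in per cent of the stretch, is another measure.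

How high is the barrier that has to be crossed? The calculation gives an 11.7 kcal/mol barrier in electronic energy above the complex of the two partners at B3LYP-D3(BJ)/def2-SVP in the gas phase. Right beside it stands an 11.9 kcal/mol barrier in electronic energy above the complex of the two partners at ωB97M-V/def2-TZVP//B3LYP-D3(BJ)/def2-SVP in the gas phase. The path runs in one stage.

And H7: does it still belong to Si7 on the far side of the saddle point, or has C6 taken it? 98% of the way along the stretch of the path in which the bonds change, the electronic energy at B3LYP-D3(BJ)/def2-SVP in the gas phase lies 18.4 kcal/mol below the complex of the two partners; C6-Si7 measures 1.94 Å (bond order 0.79), C6-H7 measures 1.14 Å (0.88), Si7-H7 measures 2.00 Å (0.06). The path goes on beyond the point at 98% of that stretch: the energy there is still 38.5 kcal/mol above the minimum at the product end of the path. The path as a whole carries a -56.9 kcal/mol reaction energy in electronic energy between the minima at the two ends of the path at B3LYP-D3(BJ)/def2-SVP in the gas phase.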